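Student: If I look only at `CNO` and `[H]/N=C/C`, how high a barrier and what kind of saddle point go with the step that gives `[H]/N=C(/C)N(C)O` and `[H][H]`?

Tutor: Let me begin with what a forecaster thought who had only the drawings. The forecaster pictured a small ring of reacting atoms in which two hydrogens have to meet beside a new bond between nitrogen and carbon. It reasoned that such an arrangement would allow only poor overlap and should be costly. The forecaster judged that the imine carbon would need little rehybridisation, which it thought would help slightly. It thought the attacking nitrogen a reasonably good donor, though it assumed that the neighbouring hydroxyl oxygen would pull some density away. From all this the forecaster expected a barrier of the size that it thought typical for eliminations of dihydrogen through a ring of this kind. For the geometry, the forecaster expected the bond from carbon to its hydrogen to be considerably stretched, and it expected the bond from nitrogen to carbon to be partly made. The forecaster assumed that the two sides would lie close in energy and that every changing bond would be partly advanced, so it guessed a central transition state.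

Now read the structures yourself. With labels, the reaction is `C[NH:8]O.[H]/N=[CH:1]/C>>[H]/N=[C:1](/C)[N:8](C)O.[H][H]`. N8 carries a methyl group, a hydroxyl group and H8. C1 carries a methyl group and H1, and it is doubly bonded to the imine nitrogen. Between the reactants and the products, N8-C1 forms and H8-H1 forms, while C1-H1 breaks and N8-H8 breaks. At the transition state the reacting atoms C1, H1, H8 and N8 form a ring of four atoms.

The RGD1 data set gives the saddle point and the energies: electronic energies at B3LYP-D3/TZVP in the gas phase, each side as the set optimised it, each molecule on its own. Ours, on the set's geometries, are the bond orders (Wiberg, IAO basis) and the IAO charges, at B3LYP-D3(BJ)/def2-SVP. The set assigned the saddle point to this reaction with a trained classifier, and it reports no path followed from it at a DFT level.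

Take the new bond to carbon to begin with. The optimised saddle point has N8-C1 at 1.56 Å at the transition state, and the forecast of 1.80 Å for N8-C1 is 0.24 Å longer than the calculated value. The bond that C1 gives up comes next: the same structure shows C1-H1 at 1.88 Å. On that distance, the forecast of 1.45 Å for C1-H1 is 0.43 Å shorter than the calculated value. The two remaining sides of the ring are N8-H8 at 1.11 Å and H8-H1 at 1.32 Å.

Lengths alone do not tell you what share of its change each bond has made, and the bond orders speak to that question. Around carbon, N8-C1 stands at 75% of its change in bond order, and C1-H1 stands at 74% of its change in bond order. Around H8, N8-H8 stands at 32% of its change in bond order, and H8-H1 stands at 22% of its change in bond order. Comparing the two bonds that break, the bond order of N8-H8 at the transition state, 0.62, is larger than that of C1-H1, 0.24. How evenly the four changes are spread is expressed by a synchronicity of 0.69 at the transition state. Then the mean: on average the four forming and breaking bonds stand at 51% of their change in bond order at the transition state. Regarding where the saddle point stands between the two sides, the blind forecast that the transition state would be central holds: this is a central transition state.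

The energies come last. Between the two sides the calculation finds a reaction energy of 4.1 kcal/mol. For the way back, from the amidine-type product and dihydrogen, there is a 67.3 kcal/mol reverse barrier above the separate products. In the forward direction, which is what you asked about, the computed saddle point corresponds to a barrier of 71.4 kcal/mol above the separate reactants; the blind forecast of 70.0 kcal/mol for the barrier lies 1.4 kcal/mol under the calculated value and counts as a hit.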